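Bonds to account for in `C[SiH:5](C)[C:9](c1ncco1)=[O:4]>>C[SiH:5](C)[O:4][C:9]c1ncco1`: Si5-O4 forms and Si5-C9 breaks. As drawn, from left to right, this step is a 1,2-shift of silicon from carbon to oxygen in an acylsilane. In the reactant `C[SiH:5](C)[C:9](=[O:4])c1ncco1`, Si5 carries two methyl groups, one hydrogen and C9. C9 is the carbonyl carbon: it is double-bonded to O4, and its third neighbour is a carbon of a five-membered ring. That ring holds one oxygen, one nitrogen and three carbons, and the ring carbon on C9 stands between the ring oxygen and the ring nitrogen. The two other ring carbons each bear one hydrogen. Si5 and O4 are both bonded to C9 in the reactant, so the new bond joins two atoms that already share a neighbour. C9-O4 drops to a single bond in the product `C[SiH:5](C)[O:4][C:9]c1ncco1`. There O4 links Si5 and C9. C9 has two bonded neighbours, O4 and the ring carbon, and bears no hydrogen, which makes it a carbene carbon as drawn. Neither structure carries a formal charge. A barrier is counted from the reactant at its lowest located minimum; the level is B3LYP-D3(BJ)/def2-SVP throughout, and the kind of energy is electronic; a solvent model enters by single points alone, on the geometries optimised in the gas phase. This step's barrier stands at 38.7 kcal/mol in the gas phase and at 38.5 kcal/mol in a conductor-like polarizable continuum model of acetonitrile: the change of medium shifts the barrier by -0.2 kcal/mol. Among the steps counted for the class, 105 in all, a median shift of +1.0 kcal/mol is found, and a span of +0.2 kcal/mol to +1.7 kcal/mol for eight of ten; this step, itself counted, lies below that span. Turning to a further step of this class, its barrier in the gas phase plus 1.0 kcal/mol stands for the one in the conductor-like model of acetonitrile, the margin being 0.8 kcal/mol (so far does the span reach from its median); such a margin leaves the continuum model's own error aside; more than half of the median shift is margin here (0.8 kcal/mol of 1.0 kcal/mol): the direction carries to a further step, the size much less so. Taking this step as the case, 38.7 kcal/mol plus 1.0 kcal/mol is 39.7 kcal/mol; computed in the conductor-like model of acetonitrile, the barrier is 38.5 kcal/mol, so that 1.2 kcal/mol lies between the two, outside the margin; had nothing been added, only 0.2 kcal/mol would lie between the two: this step is served better without the rule.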